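In `[H]/[N:3]=[N+:7](/C(O)(O)O)[CH2-:9].C[CH3:8]>>C[CH2:8][CH2:9][N:7](C(O)(O)O)[NH2:3]`, the bonds to be made are C9-C8 and N3-H8, and the bond to be broken is C8-H8. A carbon-carbon bond forms, a hydrogen-nitrogen bond forms, a carbon-hydrogen bond breaks and a nitrogen-nitrogen double bond becomes a single bond: this pattern the step shares with the other members of its class, steps that start from two molecules, all from a public data set, all recomputed alike. The sorting looks at the changing bonds and at which of them share an atom, at nothing beyond in the molecules; the members hold up to 9 non-hydrogen atoms.

What are the two molecules? The charged one, `[H]/[N:3]=[N+:7](\[CH2-:9])C(O)(O)O`, is an open chain of three heavy atoms, N3, N7 and C9, with a formal positive charge on N7 and a formal negative charge on C9. N3 stands at one end of the chain and bears one hydrogen. N7 is the middle atom, and its third substituent is a carbon with three hydroxyl groups. C9 is a methylene end. The other molecule, `C[CH3:8]`, is ethane: C8 is one of its two carbons, and H8 is one of the three hydrogens on C8.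

How do the reacting atoms stand to each other on the way across? At the saddle point C9, C8, H8, N3 and N7 form a ring of five atoms.

What is new in the product? In `C[CH2:8][CH2:9][N:7]([NH2:3])C(O)(O)O`, N7-N3 drops to a single bond and both formal charges are gone. N7 now carries a propyl chain that begins with C9 and continues through C8, and N3 is an amino nitrogen bearing two hydrogens, the former H8 among them.

Barriers from the separated molecules, in electronic energy, in the gas phase, on geometries optimised at B3LYP-D3(BJ)/def2-SVP.

-1.0 kcal/mol: by so much this step's barrier moves from M06-2X/def2-TZVP, 41.5 kcal/mol, to ωB97M-V/def2-TZVP, 40.5 kcal/mol. Of its class 44 steps are computed alike: for them that move has a median of -0.9 kcal/mol, and eight of ten lie between -1.4 kcal/mol and -0.1 kcal/mol: this step lies inside that span. A next step of this class computed alike: its barrier at M06-2X/def2-TZVP plus the class's median, give or take 0.8 kcal/mol, is what to expect at ωB97M-V/def2-TZVP: it held in eight of ten or more of these steps. This step's own barriers, 41.5 kcal/mol at M06-2X/def2-TZVP and 40.5 kcal/mol at ωB97M-V/def2-TZVP, differ by 1.0 kcal/mol; with the median added the sum reads 40.6 kcal/mol and misses by 0.1 kcal/mol: within the allowance. The 44 steps counted include this step.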